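I start with the drawing: `CCC/[C:5](=[CH:6]/[O:9][C:1](C)=O)[C:3](C)=[O:8]>>CCC/[C:5]([CH:6]=[O:9])=[C:3](\C)[O:8][C:1](C)=O`. On the left, C5 carries a propyl chain and is double-bonded to C6. C6 holds one hydrogen and O9. O9 carries the acetyl group through C1. C5 also carries C3, and C3 holds a methyl group and the carbonyl oxygen O8. On the right, the acetyl group sits on O8 and C6 is an aldehyde carbon. O8-C1 forms and O9-C1 breaks. C3-C5 rises to a double bond and C6-O9 rises to a double bond. O8-C3 drops to a single bond and C5-C6 drops to a single bond.

The step drawn here, read from left to right, is a 1,5-shift of an acyl group between the two oxygens of an enol ester of a 1,3-dicarbonyl compound.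

How high is the climb, and where does the energy end up? I hear the forecaster out on both. The forecaster reasoned that a neutral ketone oxygen attacks a neutral ester carbonyl with no acid or base at hand. It reasoned that charge separation would build up with no solvent to help. The push of the lone pair on O9 and the conjugation through the chain should lower the barrier somewhat. The loss of the ketone carbonyl and the partial tetrahedral character at C1 should cost energy. For the two ends, the alkene of the product should be tetrasubstituted where the reactant's would be trisubstituted. The forecaster thought that the enol ester would gain from sitting on the ketone carbon. The forecaster judged the aldehyde carbonyl of the product to be weaker than the ketone carbonyl of the reactant. The forecaster concluded that the alkene and the enol ester would win by a small amount and that the step would run mildly downhill.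

Now I turn to the calculation. Unless something else is named, an energy here is an electronic energy at ωB97M-V/def2-TZVP on geometries from B3LYP-D3(BJ)/def2-SVP in the gas phase, and a barrier is counted from the reactant at its lowest located minimum. This saddle point sits at an 18.8 kcal/mol barrier in electronic energy above the reactant at its lowest located minimum at ωB97M-V/def2-TZVP//B3LYP-D3(BJ)/def2-SVP in the gas phase. The blind forecast of 30.0 kcal/mol for the barrier in electronic energy above the reactant at its lowest located minimum at ωB97M-V/def2-TZVP//B3LYP-D3(BJ)/def2-SVP in the gas phase was 11.2 kcal/mol too high.

I keep the geometries and change the level. The barrier in electronic energy above the reactant at its lowest located minimum in the gas phase, always with the saddle point and the minima on both sides as optimised at B3LYP-D3(BJ)/def2-SVP, comes to 16.7 kcal/mol at B3LYP-D3(BJ)/def2-SVP, 20.8 kcal/mol at M06-2X/6-311+G(d,p), 19.3 kcal/mol at ωB97X-D/6-311+G(d,p), 19.9 kcal/mol at ωB97X-D/def2-TZVP and 18.8 kcal/mol at ωB97M-V/def2-TZVP. I take the three shifts in turn. Going from B3LYP-D3(BJ)/def2-SVP to M06-2X/6-311+G(d,p)//B3LYP-D3(BJ)/def2-SVP, in electronic energy in the gas phase, raises the barrier, counted from the reactant at its lowest located minimum, by 4.1 kcal/mol. Going from B3LYP-D3(BJ)/def2-SVP to ωB97X-D/6-311+G(d,p)//B3LYP-D3(BJ)/def2-SVP, in electronic energy in the gas phase, raises the barrier, counted from the reactant at its lowest located minimum, by 2.6 kcal/mol. Going from B3LYP-D3(BJ)/def2-SVP to ωB97X-D/def2-TZVP//B3LYP-D3(BJ)/def2-SVP, in electronic energy in the gas phase, raises the barrier, counted from the reactant at its lowest located minimum, by 3.2 kcal/mol.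

Now I ask where the step leads. The path closes with a reaction energy of 0.5 kcal/mol in electronic energy between the minima at the two ends of the path at ωB97M-V/def2-TZVP//B3LYP-D3(BJ)/def2-SVP in the gas phase. The same pair of minima shows a reaction energy of 0.2 kcal/mol in electronic energy between the minima at the two ends of the path at B3LYP-D3(BJ)/def2-SVP in the gas phase. The two sides stand at a reaction energy of 3.6 kcal/mol in electronic energy between the separate, relaxed molecules of the two sides at ωB97M-V/def2-TZVP//B3LYP-D3(BJ)/def2-SVP in the gas phase. The blind forecast of -2.0 kcal/mol for the reaction energy in electronic energy between the separate, relaxed molecules of the two sides at ωB97M-V/def2-TZVP//B3LYP-D3(BJ)/def2-SVP in the gas phase was 5.6 kcal/mol too low.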